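Which bonds change in `C/[C:3](=[CH:8]/[C:9](c1cccc([N+](=O)[O-])c1)=[O:7])[O:2][SiH3:6]>>C[C:3](/[CH:8]=[C:9](/c1cccc([N+](=O)[O-])c1)[O:7][SiH3:6])=[O:2]`, and how high is the barrier of this step?

O7-Si6 has to form and O2-Si6 has to break, so the silyl group leaves one oxygen and ends up on the other. As drawn, from left to right, this step is a 1,5-shift of a silyl group between the two oxygens of a silyl enol ether of a 1,3-dicarbonyl compound.

Take the reactant atom by atom. A chain of five heavy atoms runs O2, C3, C8, C9, O7, and Si6 sits at its left end. Si6 bears three hydrogens and is bonded to O2. O2 has a single bond to C3. C3 also bears a methyl group and is double-bonded to C8. C8 carries one hydrogen and has a single bond to C9. C9 is a carbonyl carbon: it is double-bonded to O7 and bears a phenyl ring with a nitro group in the meta position. O7 has no other partner in the reactant, and that is the oxygen Si6 has to reach.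

Besides the two bonds at silicon, four bonds of the chain change their order. C3-O2 rises to a double bond, and C8-C3 drops to a single bond. C9-C8 rises to a double bond, and O7-C9 drops to a single bond.

What is new in the product, `C[C:3](=[O:2])/[CH:8]=[C:9](\[O:7][SiH3:6])c1cccc([N+](=O)[O-])c1`, is a ketone at C3 and a silyl enol ether at C9, where O7 now bears Si6. The methyl group, the hydrogen on C8 and the nitrophenyl ring keep all their bonds.

Electronic energies in the gas phase, barriers from the reactant at its lowest located minimum; both levels on geometries from B3LYP-D3(BJ)/def2-SVP. At B3LYP-D3(BJ)/def2-SVP this step's barrier is 4.5 kcal/mol, at ωB97M-V/def2-TZVP 4.0 kcal/mol: a move by -0.5 kcal/mol. Of its class 100 steps are computed alike: for them that move has a median of +0.1 kcal/mol, and eight of ten lie between -0.4 kcal/mol and +0.6 kcal/mol: this step lies under the lower end of that span. The class's median move, +0.1 kcal/mol, is small: what counts on a next step of this class computed alike is the allowance: the barrier at B3LYP-D3(BJ)/def2-SVP with the median added came within 0.5 kcal/mol of the barrier at ωB97M-V/def2-TZVP in eight of ten or more of these steps. For this step the sum is 4.6 kcal/mol and the barrier at ωB97M-V/def2-TZVP 4.0 kcal/mol: 0.6 kcal/mol apart, outside the allowance; without the median added the miss is 0.5 kcal/mol; this step is itself among the 100 steps counted.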